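`[NH:3]=[CH2:2].N[CH:1]=[O:9]`

Two bonds have to be made and one has to be broken, and I want to see each of them named. H1-N3 forms and O9-C2 forms. C1-H1 breaks. The two molecules are the imine `[NH:3]=[CH2:2]` and the amide `N[CH:1]=[O:9]`, and what comes out is `[NH2+]=[C-:1][O:9][CH2:2][NH2:3]`.

What can be read off the drawings? H1 sits on C1 of the amide, next to the carbonyl oxygen O9. In the product the former H1 sits on N3, and O9 is bonded to the methylene carbon C2. C1 then carries a formal negative charge beside a nitrogen with a formal positive charge. C1-O9 drops to a single bond, and C2-N3 drops to a single bond as well, while the bond from C1 to the amide nitrogen rises to a double bond. The reacting atoms C1, H1, N3, C2 and O9 form a ring of five atoms at the transition state.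

The drawings leave three things open. How high is the barrier? Where on the path does the transition state lie? Does the hydrogen leave C1 while it binds to N3, or does one of these two changes come ahead of the other?

None of this can be asked without conventions. For the energies, the level is B3LYP-D3(BJ)/def2-SVP in the gas phase and the energies are given in electronic energy, unless something else is named; a barrier is counted from the complex of the two partners. For the bonds, the bond orders are of Wiberg's kind, in the IAO basis and the charges are IAO charges.

Now to the path, starting on the reactant side. The thing to check there is where H1 stands between its two neighbours, and how wide the gap between O9 and C2 is. In the calculation, at 23% of the stretch of the path in which the bonds change the electronic energy at B3LYP-D3(BJ)/def2-SVP in the gas phase is 15.0 kcal/mol above the complex of the two partners, with H1-N3 at 1.85 Å (bond order 0.07), O9-C2 at 2.05 Å (0.17), C1-H1 at 1.12 Å (0.83).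

The next thing a doubter needs is the position of the top. According to the computed path, the transition state lies at 50% of the stretch of the path in which the bonds change. Its height is what I ask for next. The path's own level yields a barrier in electronic energy above the complex of the two partners at B3LYP-D3(BJ)/def2-SVP in the gas phase that comes to 35.9 kcal/mol. Does a second method on the same geometries tell another story? It returns a barrier in electronic energy above the complex of the two partners at ωB97M-V/def2-TZVP//B3LYP-D3(BJ)/def2-SVP in the gas phase that comes to 39.6 kcal/mol.

Then the far side. At the product end the same three distances have to be looked at again, and so does the energy that remains above the starting complex. The optimised path shows that at 99% of the stretch of the path in which the bonds change the electronic energy at B3LYP-D3(BJ)/def2-SVP in the gas phase is 24.7 kcal/mol above the complex of the two partners, with H1-N3 at 1.03 Å (bond order 0.86), O9-C2 at 1.51 Å (0.81), C1-H1 at 2.18 Å (0.06).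

One question is still unanswered, the one about the hydrogen. It has one bond to give up and one to take on, and the drawn structures are silent on the timing of the two. What does the calculation say about the handover? It finds that along the path H1-N3 and C1-H1 change together.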